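In `[CH3:8][OH:7].CC(C)(c1ccccn1)[CH:4]=[O:6]>>[CH2:8]=[O:7].CC(C)(c1ccccn1)[CH2:4][OH:6]`, the groups on and next to the reacting atoms can be read off the drawn structures. The step drawn here, read from left to right, is an uncatalysed transfer of two hydrogens from an alcohol to a carbonyl group. The alcohol is methanol, `[CH3:8][OH:7]`: its carbon C8 bears O7 and three hydrogens, one of them H8, and O7 bears H7. Nothing beyond these hydrogens and O7 sits on C8, and C8-O7 is a single bond as drawn. The carbonyl partner is the aldehyde `CC(C)([CH:4]=[O:6])c1ccccn1`. Its carbon C4 bears one hydrogen, a double bond to O6 and a quaternary carbon, and O6 carries no hydrogen as drawn. The quaternary carbon carries two methyl groups and a pyridine ring, a ring of six atoms with one nitrogen, attached through the ring carbon next to that nitrogen. This neighbouring carbon bears no hydrogen. None of the bonds of the pyridine ring stands among those that change. Two bonds form and two break. H8 leaves C8, so H8-C8 breaks, and H8-C4 forms at the aldehyde carbon. H7 leaves O7, so O7-H7 breaks, and H7-O6 forms at the aldehyde oxygen. C8-O7 rises to a double bond, and C4-O6 drops to a single bond. The products are formaldehyde, `C=O`, and the primary alcohol `CC(C)([CH2:4][OH:6])c1ccccn1`, in which C4 is a methylene carbon attached to the quaternary carbon and O6 is a hydroxyl oxygen. Barriers from the separated molecules, in electronic energy, in the gas phase, on geometries optimised at B3LYP-D3(BJ)/def2-SVP. This step's barrier reads 24.9 kcal/mol at B3LYP/def2-SVP and 19.7 kcal/mol at B3LYP-D3(BJ)/def2-SVP, a move by -5.2 kcal/mol. Eight of ten of the 75 steps of its class computed alike show a move between -6.8 kcal/mol and -4.2 kcal/mol, with a median of -5.2 kcal/mol: this step lies inside that span. In eight of ten or more of these steps the class's median, added to the barrier at B3LYP/def2-SVP, gave the barrier at B3LYP-D3(BJ)/def2-SVP to within 1.6 kcal/mol: on a next step of the class computed alike allow for that much. On this step itself 24.9 kcal/mol with the median added gives 19.7 kcal/mol, 0.0 kcal/mol from the 19.7 kcal/mol at B3LYP-D3(BJ)/def2-SVP: within that allowance; with nothing added the two barriers lie 5.2 kcal/mol apart; this step is one of the 75 steps counted. B3LYP-D3(BJ)/def2-SVP puts this step's barrier too low: on the same geometries ωB97M-V/def2-TZVP gives 28.7 kcal/mol.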